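`CC[C:10]([CH-:4][N+:9](C)=[CH2:2])=[C:5](C)[CH3:3]`

Which bonds change in this step, and what barrier does it have in two kinds of calculation?

The bond to make is H3-C2 and the bond to break is H3-C3, in the reaction `CC[C:10]([CH-:4][N+:9](C)=[CH2:2])=[C:5](C)[CH3:3]>>CC/[C:10](=[CH:4]/[N:9](C)[CH3:2])[C:5](C)=[CH2:3]`. As drawn, from left to right, this step is a [1,6] shift of hydrogen from a methyl group, cis to the dipole on the far carbon of the vinyl group, to the methylene end of a vinyl azomethine ylide, giving an N-methyl-1-aminodiene.

The reactant `[CH2:2]=[N+:9](C)[CH-:4][C:10](CC)=[C:5](C)[CH3:3]` carries a formal positive charge on N9 and a formal negative charge on the neighbouring C4. N9 also bears a methyl group and is double-bonded to C2, a methylene carbon with two hydrogens of its own. C4 bears one hydrogen and links N9 to C10. C10 bears an ethyl group and is double-bonded to C5. C5 bears two methyl groups, and one of them is C3, which holds H3. In the product `[CH2:3]=[C:5](C)/[C:10](=[CH:4]\[N:9](C)[CH3:2])CC` the formal charges are gone. C2 has become a methyl group on N9, and N9-C2 drops to a single bond. C3 has become a methylene end, and C3-C5 rises to a double bond. C10-C4 rises to a double bond, and C5-C10 drops to a single bond.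

Electronic energies in the gas phase, barriers from the reactant at its lowest located minimum; both levels on geometries from B3LYP-D3(BJ)/def2-SVP. -0.2 kcal/mol: by so much this step's barrier moves from B3LYP/def2-SVP, 4.3 kcal/mol, to B3LYP-D3(BJ)/def2-SVP, 4.1 kcal/mol. The moves of 127 steps computed alike in its class have the median -1.5 kcal/mol; eight of ten are found in the span from -2.2 kcal/mol to -0.2 kcal/mol: this step lies at the upper edge of that span. For a next step computed alike, put the B3LYP-D3(BJ)/def2-SVP barrier at the B3LYP/def2-SVP barrier plus the class's median, allowance 1.3 kcal/mol: among the steps counted the allowance covered eight of ten or more. By themselves this step's two barriers differ by 0.2 kcal/mol; once the median is added the distance is 1.3 kcal/mol (the sum: 2.8 kcal/mol): within the allowance; for this one step adding the median widens the miss. This step is one of the 127 steps counted.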